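In `C#[C:5]/[N:6]=[C:8](/N)[NH:9]C` the reacting atoms are C5, N6, C8 and N9. C5 is the inner carbon of a terminal ethynyl group and is bonded to the imine nitrogen N6. N6 is doubly bonded to C8, the central carbon of the molecule. C8 carries a free amino group and also N9, a nitrogen that bears one hydrogen and one methyl group. The products are `C#[C:5][NH:9]C`, in which C5 sits on N9, and `N[C:8]#[N:6]`, in which C8 and N6 are joined by a triple bond and C8 keeps its amino group. Read from the drawings, N9-C5 forms, N6-C5 breaks and N9-C8 breaks. No second molecule takes part, and the four reacting atoms form a ring of four atoms at the transition state.

The forecaster reasoned that the lone pair on N9 attacks C5 and that it could engage C5 while the old link of C5 to N6 is still largely intact. It therefore expected the new bond to change ahead of that old link, with the separation of the two products coming at the end. The forecaster argued that a four-centre arrangement allows only poor orbital overlap and gives up the conjugation of the nitrogen-carbon-nitrogen unit, so the barrier should be costly. The forecaster concluded that the saddle point should be central, since bond making was expected to precede the two cleavages. The forecaster pictured a bridged arrangement that would unravel beyond the saddle point, so that the path would run in two stages, association and then fragmentation.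

Two conventions are needed for the walk along the path. For the energies, unless something else is named, an energy here is an electronic energy at B3LYP-D3(BJ)/def2-SVP in the gas phase, and a barrier is counted from the minimum at the reactant end of the path. For the bonding, the charges are IAO charges and the bond orders are of Wiberg's kind, in the IAO basis.

The place to look is the ring of four atoms, where C5 is held between its two nitrogen neighbours. In the calculation, at 50% of the stretch of the path in which the bonds change the electronic energy at B3LYP-D3(BJ)/def2-SVP in the gas phase is 74.4 kcal/mol above the minimum at the reactant end of the path, with N9-C5 at 1.60 Å (bond order 0.68), N6-C5 at 1.52 Å (0.94), N9-C8 at 1.46 Å (0.92). What matters next is the top of the climb. At the level of the geometry the path passes over a barrier of 89.8 kcal/mol in electronic energy above the minimum at the reactant end of the path at B3LYP-D3(BJ)/def2-SVP in the gas phase. The single-point refinement on the same geometry yields a barrier of 87.3 kcal/mol in electronic energy above the minimum at the reactant end of the path at ωB97M-V/def2-TZVP//B3LYP-D3(BJ)/def2-SVP in the gas phase. On the height, the blind forecast of 42.0 kcal/mol for the barrier in electronic energy above the minimum at the reactant end of the path at B3LYP-D3(BJ)/def2-SVP in the gas phase came out 47.8 kcal/mol too low. As to where the summit lies, the blind forecast that the transition state would be central does not hold: judged by how far the bond changes have come, the transition state is late.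

Beyond the summit the thing to watch is how the two products come apart at C8 and at C5. Close to the product end, at 98% of the stretch of the path in which the bonds change the electronic energy at B3LYP-D3(BJ)/def2-SVP in the gas phase is 60.3 kcal/mol above the minimum at the reactant end of the path, with N9-C5 at 1.37 Å (bond order 1.11), N6-C5 at 2.47 Å (0.02), N9-C8 at 2.11 Å (0.12).

There remains the question of sequence among the three bonds that are made or broken. For the two bonds that share N9, along the path N9-C8 lags behind N9-C5. For the two bonds at C5, the blind forecast that N9-C5 would change before N6-C5 along the path has the numbers leaning in its favour: they put N9-C5 ahead, though not by enough on every measure for a firm call. The forecast that the path would run in two stages does not hold: along the path the bonds change in one stage.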